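In `CC/[N:4]=[CH:3]/[C:5]1=[C:1]([CH3:8])CCCC1>>CC[NH:4]/[CH:3]=[C:5]1/CCCC[C:1]1=[CH2:8]`, the bonds to be made and broken are H8-N4, which forms, and H8-C8, which breaks. The step drawn here, read from left to right, is a [1,5] sigmatropic shift of hydrogen from a methyl group, cis to the imine carbon and facing the lone pair of nitrogen, to the nitrogen of a 1-azadiene, giving a dienamine. The reactant `CC/[N:4]=[CH:3]/[C:5]1=[C:1]([CH3:8])CCCC1` is built on a six-membered carbon ring with one ring double bond, C1-C5, and four methylene groups in the remaining ring positions. C1 carries the methyl carbon C8, which holds H8. C5 carries the imine carbon C3, which bears one hydrogen and is double-bonded to N4. N4 bears an ethyl group and has no hydrogen in the reactant. Along the conjugated chain, C8-C1 rises to a double bond, C1-C5 drops to a single bond, C5-C3 rises to a double bond and C3-N4 drops to a single bond. The product `[CH2:8]=[C:1]1CCCC/[C:5]1=[CH:3]/[NH:4]CC` has two new carbon-carbon double bonds, each leaving the ring from one of two neighbouring ring carbons: C1 now bears C8 as a methylene end, C5 now bears C3, and N4 now bears the former H8, the ethyl group and C3 through single bonds. Barriers from the reactant at its lowest located minimum, in electronic energy, in the gas phase, on geometries optimised at B3LYP-D3(BJ)/def2-SVP. From M06-2X/def2-TZVP to ωB97M-V/def2-TZVP this step's barrier goes from 30.5 kcal/mol to 30.9 kcal/mol: by +0.4 kcal/mol. The class's own record, 193 steps computed alike: a median move of +0.5 kcal/mol, eight of ten from +0.2 kcal/mol to +0.8 kcal/mol: this step lies inside that span. Take the barrier at M06-2X/def2-TZVP of a next step computed alike and add the median of its class; the barrier at ωB97M-V/def2-TZVP should lie within 0.3 kcal/mol of that: among the steps counted the allowance covered eight of ten or more. By themselves this step's two barriers differ by 0.4 kcal/mol; adding the median gives 31.0 kcal/mol and leaves 0.1 kcal/mol: within the allowance. This step is itself among the 193 steps counted.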